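The forecaster had the drawn structures, the bonds that change, the level and the medium. It had no geometry, no energy and no bond order from the calculation. The reaction is `CC[CH:6]=[N+:3]=[N-:8].C1[CH:9]=[CH:4]1>>CC[C@H:6]1[N:3]=[N:8][C@@H:4]2C[C@H:9]12`, and partner A is `CC[CH:6]=[N+:3]=[N-:8]`, which bears N3, C6 and N8, and partner B is `[CH:4]1=[CH:9]C1`, which bears C4 and C9. Reading the drawing is simple enough. C6-C9 forms and N8-C4 forms, and with N3 between C6 and N8 a five-membered ring closes, fused to the three-membered ring that partner B brings along. C9-C4 and C6-N3 drop to single bonds, and the ethyl group stays on C6.

From there the forecaster reasoned that the double bond inside the small ring would be unusually willing to react. It expected a large release of energy when the two ring carbons go from three neighbours to four, and it expected the barrier to be small for a cycloaddition of this sort. The forecaster argued that such a large release of energy should place the transition state early. It expected the ring carbons to be only slightly bent out of shape there, and the diazo group should still be close to straight.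

On the two new bonds, the forecaster thought that the ethyl group would get in the way somewhat at C6, while the nitrogen end should be open to approach. It reasoned that a bond between two carbons would be the longer kind at equal progress, so the carbon-carbon contact should be the longer of the two at the transition state. For the barrier from the complex, the forecaster assumed that the cost of bringing two molecules together would already be largely paid, and it expected only some remaining freedom to be lost on the way up.

Now the optimised saddle point, where the reacting atoms form a ring of five atoms. On the carbon side it has a C6-C9 distance of 2.29 Å at the transition state. The forecast of 2.35 Å for C6-C9 was 0.06 Å too long, which counts as a hit. The nitrogen end of partner A is the other contact, and the same structure shows an N8-C4 distance of 2.44 Å. For this second contact, the forecast of 2.25 Å for N8-C4 was 0.19 Å too short. The guess that the carbon-carbon contact would be the longer of the two did not hold. For scale, the finished ring has a C6-C9 distance of 1.52 Å at the product end of the path and an N8-C4 distance of 1.46 Å.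

How far have the bonds come at that point? A word on bookkeeping comes before the answer: charges are IAO charges and bond orders are Wiberg bond orders in the IAO basis, at B3LYP-D3(BJ)/def2-SVP. By that count, C6-C9 has made 26% of its change in bond order at the transition state, and N8-C4 has made 20% of its change in bond order. On average the two forming bonds stand at 23% of their change in bond order. The old double bond of partner B appears as C9-C4 with a bond order of 1.66, and along the path the bonds change in one stage. On where the saddle point lies, the blind forecast that the transition state would be early holds: this is an early transition state.

What does it cost to get there? The convention for the energies needs stating once: unless something else is named, an energy here is a free energy (low modes after Grimme, 1 M) at ωB97X-D/def2-TZVP on geometries from B3LYP-D3(BJ)/def2-SVP in the gas phase, and a barrier is counted from the complex of the two partners. Splitting the electronic climb between the two molecules, the 10.9 kcal/mol of electronic energy to distort partner A, the 5.1 kcal/mol of electronic energy to distort partner B and the electronic interaction energy of -11.7 kcal/mol between them add up to the barrier of 4.3 kcal/mol in electronic energy above the separated molecules at B3LYP-D3(BJ)/def2-SVP in the gas phase. The whole step ends with a -54.8 kcal/mol reaction energy in free energy (low modes after Grimme, 1 M) between the minima at the two ends of the path at ωB97X-D/def2-TZVP//B3LYP-D3(BJ)/def2-SVP in the gas phase. The climb itself comes out as a barrier of 14.2 kcal/mol in free energy (low modes after Grimme, 1 M) above the complex of the two partners at ωB97X-D/def2-TZVP//B3LYP-D3(BJ)/def2-SVP in the gas phase. The blind forecast of 12.0 kcal/mol for the barrier in free energy (low modes after Grimme, 1 M) above the complex of the two partners at ωB97X-D/def2-TZVP//B3LYP-D3(BJ)/def2-SVP in the gas phase was 2.2 kcal/mol too low.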